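Let's start with what you can read off the drawings. One partner is `Br[C:9](=[CH2:3])[CH:8]=[O:2]`. A bromine sits on C9, and C9 has two carbon neighbours: the methylene end C3, joined to it by a double bond, and C8, which carries one hydrogen and a double bond to O2. The other partner is `CCO[C:5]1=[CH:1]CCC1`. Here an ethoxy group sits on C5, and C5 has a double bond to C1, which carries one hydrogen. Both atoms belong to a ring of five carbons.

Put the two side by side and you have the step as drawn: `Br[C:9](=[CH2:3])[CH:8]=[O:2].CCO[C:5]1=[CH:1]CCC1>>CCO[C@@:5]12CCC[C@@H:1]1[CH2:3][C:9](Br)=[CH:8][O:2]2`. Compare the two sides and you can name the bonds that change. Two bonds form, C3-C1 and O2-C5, and they close a new ring of six atoms: C3, C9, C8, O2, C5 and C1. C9-C8 rises to a double bond. C3-C9 drops to a single bond, C8-O2 drops to a single bond, and C1-C5 drops to a single bond. The bromine stays on C9, and the ethoxy group stays on C5.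

The step drawn here, read from left to right, is a hetero-Diels-Alder reaction of a heterodiene with an alkene. The group on the reacting carbon of the ring sits under the diene's two inner atoms, and the ring that holds the reacting double bond points away from them.

Three things stay open, and the drawings settle none of them: how high the climb is, where the transition state lies, and how the two new bonds share out their change. For what comes next you need two conventions. Unless something else is named, barriers are counted from the complex of the two partners and given in electronic energy, in the gas phase, at B3LYP-D3(BJ)/def2-SVP. The bond orders are of Wiberg's kind, in the IAO basis.

Now walk along the path from the reactant end. Where does the transition state lie? The transition state comes at 28% of the stretch of the path in which the bonds change. The two forming bonds have made 29% of their change in bond order at the transition state, on average: by that measure (under 40% early, over 60% late) it is early; where it lies on the way, in per cent of the stretch, is another measure. How high is that saddle point? You get a barrier of 9.3 kcal/mol at B3LYP-D3(BJ)/def2-SVP in the gas phase, in electronic energy, above the complex of the two partners. Right beside it stands a barrier of 12.9 kcal/mol at ωB97M-V/def2-TZVP//B3LYP-D3(BJ)/def2-SVP in the gas phase, in electronic energy, above the complex of the two partners.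

Turn now to the two forming bonds, C3-C1 and O2-C5. Do they change together or one after the other? Along the path C3-C1 changes before O2-C5. You can place each bond on the path: C3-C1 is half changed at 28% of the stretch of the path in which the bonds change, and O2-C5 is half changed at 75% of that stretch.

Take C3-C1 and O2-C5 again, and read the length and the bond order of each. 49% into the stretch of the path in which the bonds change, the electronic energy at B3LYP-D3(BJ)/def2-SVP in the gas phase stands at 5.2 kcal/mol above the complex of the two partners; C3-C1 is 1.63 Å long (bond order 0.84), O2-C5 is 2.50 Å long (0.20). Stay with O2 and C5, the pair that closes the ring. 98% into that stretch the energy stands at -15.6 kcal/mol; C3-C1 is 1.54 Å long (bond order 0.97), O2-C5 is 1.58 Å long (0.79). The path goes on beyond the point at 98% of that stretch: the energy there is still 9.5 kcal/mol above the minimum at the product end of the path. The step as drawn has a reaction energy of -25.1 kcal/mol at B3LYP-D3(BJ)/def2-SVP in the gas phase, in electronic energy, between the minima at the two ends of the path.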